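`[N-:6]=[N+:3]=[O:7].CC(C)(C)OC(=O)[CH:1]=[CH2:2]>>CC(C)(C)OC(=O)[C@@H:1]1[N:6]=[N:3][O:7][CH2:2]1`

`[N-:6]=[N+:3]=[O:7].CC(C)(C)[CH:1]=[CH2:2]>>CC(C)(C)[C@H:1]1[N:6]=[N:3][O:7][CH2:2]1`

As drawn, from left to right, either reaction is a 1,3-dipolar cycloaddition of nitrous oxide to an alkene.

The single change between the two structures is the group on C1. The tert-butoxycarbonyl member carries an ester there: a carbonyl carbon bonded to C1, with an oxygen leading on to a tert-butyl group. The tert-butyl member carries a tert-butyl group itself: a carbon bonded to C1 and to three methyl groups. The rest of the drawing is the same in both. Nitrous oxide is a three-atom chain, N6, N3, O7, drawn with a negative charge on N6 and a positive charge on N3. In each alkene, C1 bears the group and one hydrogen and is double-bonded to C2, a plain methylene end. Two bonds form: O7-C2 and N6-C1. C2-C1 drops to a single bond. O7-N3 drops to a single bond. As drawn, no bond breaks outright. The changed group sits directly on C1, an atom that gains a bond. Each product is a neutral ring of five atoms, C1, N6, N3, O7 and C2, with a double bond between N6 and N3. The ring carries the ester or the tert-butyl group on C1.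

All barriers here come from one level, B3LYP-D3(BJ)/def2-SVP, in the gas phase; both kinds of energy rest on the geometries computed at B3LYP-D3(BJ)/def2-SVP, and the harmonic frequencies are computed there too; a barrier means, for both members, the height above the separated molecules; gaps of 1.0 kcal/mol or less are left uncalled; a free energy here means 298.15 K and an ideal gas at 1 atm for every molecule; the free energy, unlike the electronic energy, counts that two separate molecules give up free motion to reach one saddle point.

The barriers in electronic energy are 22.7 kcal/mol for the tert-butoxycarbonyl member and 23.6 kcal/mol for the tert-butyl member: 0.9 kcal/mol apart, and so too close to call.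

In free energy one finds a barrier of 34.6 kcal/mol for the tert-butoxycarbonyl member and of 35.7 kcal/mol for the tert-butyl member, a gap of 1.1 kcal/mol with the tert-butoxycarbonyl member as the lower.

Between electronic energy and free energy the two barriers move by +11.9 kcal/mol (the tert-butoxycarbonyl member) and +12.1 kcal/mol (the tert-butyl member); with its sign, as the tert-butyl member's barrier less the tert-butoxycarbonyl member's, the gap reads +0.9 kcal/mol and then +1.1 kcal/mol: a move of 0.2 kcal/mol.

Over 245 counted pairs, made of 216 reactions of this class, 12.1 kcal/mol is the median size of a barrier's move and 0.3 kcal/mol that of a gap's; eight of ten gaps move by 0.6 kcal/mol or less; taken over the 136 pairs whose gap is called in electronic energy: the same order in free energy in 116, the other order in none, too close to call in 20; this pair is among those counted.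

When a further pair of the class is taken up, the gap in free energy is estimated as the gap in electronic energy, plus or minus 0.6 kcal/mol in eight cases of ten; a single barrier is another matter: its median move, 12.1 kcal/mol, is at least twice the gap's, 0.3 kcal/mol; the 0.6 kcal/mol comes from the spread of the gaps' moves and says nothing of the error of the harmonic treatment.

Worked on this pair: a move of 0.2 kcal/mol, within the allowance of 0.6 kcal/mol; in electronic energy the two are too close to call; in free energy the tert-butoxycarbonyl member has the lower barrier.

How often such an estimate holds was counted on some computed cases of the class; for further cases it may hold less often.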